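How high is the barrier in this step, `c1nc(CNC(N2C(c3c([c:6]c(c4c3OC3[C@]4(C(=O)C(C(=O)C)=C(O)C=3)C)OC[CH:3]=[CH2:2])O[C@@H]2OC)=O)=O)ccc1>>C1(C(C)=O)C(=O)[C@@]2(C)c3c(OC2=CC=1O)c1C(=O)N(C(=O)NCc2ccccn2)[C@H](Oc1[c:6]1c3OC[CH:3][CH2:2]1)OC`?

Begin with the drawn structures. C6 is a ring carbon that bears the unpaired electron and no hydrogen. One of its ring neighbours carries the oxygen of the allyl ether. From that oxygen the chain runs through a methylene group to C3, which is double-bonded to the terminal methylene carbon C2. The other ring neighbour of C6 carries the oxygen of the fused ring with the methoxy group.

One bond has to form, C2-C6. The C2-C3 double bond becomes single, and in the product the unpaired electron sits on C3. Read left to right, the step is a six-membered ring closure by an aryl radical on an allyl group.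

The forecaster reasoned that an aryl radical of this kind should be very reactive. It expected a strong new carbon-carbon bond to outweigh the lost alkene pi bond. The forecaster thought the tether would add a penalty because it would have to twist the alkene toward C6. It expected a long forming bond, slightly tightened by that tether. It reasoned that freezing the rotors of the allyl chain would add a free-energy cost to the electronic barrier.

Now the geometry. The alkene carbons show C2-C3 measuring 1.32 Å at the start of the path. The new ring takes shape with C2-C6 at 2.39 Å at the saddle point and a C2-C3 distance of 1.34 Å at the saddle. The forecast of 2.30 Å for C2-C6 is 0.09 Å shorter than the calculated value. The closed ring has C2-C6 of length 1.51 Å at the product end and a C2-C3 distance of 1.49 Å at the path's end.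

So, to your question. Counting starts at the reactant-side minimum, with gas-phase free energy (298 K and 1 atm, low modes after Grimme). The origin of both geometries and energies is the neural network potential OrbMol v2. This step has a 5.2 kcal/mol barrier. The blind guess of 9.0 kcal/mol for the barrier lies 3.8 kcal/mol over the calculated value. For the step as a whole, the calculation gives a reaction energy of -40.0 kcal/mol, between the minima at either end. The barrier is that of one starting conformer. The potential imitates ωB97M-V/def2-TZVPD.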